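Let us put the step on the board: `C1CC1[N+:8](=[CH2:6])[O-:2].CCCC[C:7]#[CH:9]>>CCCC[C:7]1=[CH:9][CH2:6][N:8](C2CC2)[O:2]1`. Two bonds have to be made, C6-C9 and O2-C7, and no bond on the drawing has to break. C6-N8 drops to a single bond. C9-C7, the triple bond of the alkyne, ends as the double bond of the new ring. Now look at what the atoms carry. C6 is a methylene end joined to N8, and N8 holds the cyclopropyl group and a formal positive charge. O2 holds the formal negative charge. C7 bears the butyl chain, and C9 bears a hydrogen. The product carries a ring of five atoms, and its formal charges are gone.

The step drawn here, read from left to right, is a 1,3-dipolar cycloaddition of a nitrone to an alkyne.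

This step has one saddle point, and we want to say how high it stands. How high is it, counted from where, and with which method? Does the number move when the same structures go to another method, or into a surrounding medium?

The level is ωB97M-V/def2-TZVP//B3LYP-D3(BJ)/def2-SVP in the gas phase, the energies are given in electronic energy and a barrier is counted from the separated molecules, unless something else is named. For our saddle point the calculation gives a barrier of 13.5 kcal/mol in electronic energy above the separated molecules at ωB97M-V/def2-TZVP//B3LYP-D3(BJ)/def2-SVP in the gas phase.

Now the starting point. The two partners can also form a complex, and that minimum is a starting point of its own. From there, the same saddle point has a barrier of 19.0 kcal/mol in electronic energy above the complex of the two partners at ωB97M-V/def2-TZVP//B3LYP-D3(BJ)/def2-SVP in the gas phase. How far apart do the two zeros lie? Counted from the complex of the two partners the barrier in electronic energy at B3LYP-D3(BJ)/def2-SVP in the gas phase is 7.5 kcal/mol higher than counted from the separated molecules. One caution: in a basis of this size each partner borrows the other's basis functions once the two are close, which lowers the complex and the transition state by a few kcal/mol against the separated molecules (basis-set superposition).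

Now we hold the structures still and change the method. Level after level on the same structures (the saddle point and the minima on both sides, from B3LYP-D3(BJ)/def2-SVP), the barrier in electronic energy above the separated molecules in the gas phase reads 8.7 kcal/mol at B3LYP-D3(BJ)/def2-SVP, 7.8 kcal/mol at B3LYP-D3(BJ)/6-31G(d), 10.8 kcal/mol at M06-2X/6-31G(d), 14.0 kcal/mol at ωB97X-D/6-311+G(d,p) and 13.5 kcal/mol at ωB97M-V/def2-TZVP. Each of the other methods can be set against the one that made the geometries, so we take the comparisons one by one. In the opening comparison, in electronic energy in the gas phase, the change from B3LYP-D3(BJ)/def2-SVP to B3LYP-D3(BJ)/6-31G(d)//B3LYP-D3(BJ)/def2-SVP moves the barrier, counted from the separated molecules, by 0.9 kcal/mol: the two values count as about the same. In the next one, in electronic energy in the gas phase, the change from B3LYP-D3(BJ)/def2-SVP to M06-2X/6-31G(d)//B3LYP-D3(BJ)/def2-SVP raises the barrier, counted from the separated molecules, by 2.1 kcal/mol. In the third, in electronic energy in the gas phase, the change from B3LYP-D3(BJ)/def2-SVP to ωB97X-D/6-311+G(d,p)//B3LYP-D3(BJ)/def2-SVP raises the barrier, counted from the separated molecules, by 5.3 kcal/mol.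

Then comes the surrounding medium, the final thing we vary on this board. For the one medium, the barrier, counted from the separated molecules, rises by 3.1 kcal/mol on the way from the gas phase into a conductor-like polarizable continuum model of acetonitrile, at B3LYP-D3(BJ)/def2-SVP, in electronic energy, and the barrier, counted from the separated molecules, rises by 2.5 kcal/mol on the way from the gas phase into the SMD (solvation model based on density) continuum model of acetonitrile, at B3LYP-D3(BJ)/def2-SVP, in electronic energy. For the other, the barrier, counted from the separated molecules, rises by 1.7 kcal/mol on the way from the gas phase into a conductor-like polarizable continuum model of toluene, at B3LYP-D3(BJ)/def2-SVP, in electronic energy, and the barrier, counted from the separated molecules, rises by 1.5 kcal/mol on the way from the gas phase into the SMD (solvation model based on density) continuum model of toluene, at B3LYP-D3(BJ)/def2-SVP, in electronic energy.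

Where does the step lead? The path ends with a -40.1 kcal/mol reaction energy in electronic energy between the minima at the two ends of the path at B3LYP-D3(BJ)/def2-SVP in the gas phase. The calculation also gives a -43.0 kcal/mol reaction energy in electronic energy between the minima at the two ends of the path at ωB97M-V/def2-TZVP//B3LYP-D3(BJ)/def2-SVP in the gas phase.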